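`O=[c:6]1[o:1][n:4][c:9](-[c:8]2ccc(-c3ccncc3)s2)[o:3]1`

A: The ring has five members, and one ring carbon bears an exocyclic oxygen. That carbon is C6, with O1 and O3 on either side of it. O1 is joined to N4, N4 is double-bonded to C9, and O3 closes the ring at C9. C9 also bears a thiophene ring through C8, and that thiophene carries a pyridine ring on its other carbon next to sulfur.

B: And what is drawn to happen to all this?

A: The reaction as drawn is `O=[c:6]1[o:1][n:4][c:9](-[c:8]2ccc(-c3ccncc3)s2)[o:3]1>>O=[C:6]=[O:1].c1cc(-c2cc[c:8]([N:4]=[C:9]=[O:3])s2)ccn1`.

A: The step drawn here, read from left to right, is a loss of carbon dioxide from a dioxazolone to an isocyanate (the Lossen type).

B: Which bonds change in the drawing?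

A: C8-N4 forms, while C8-C9, N4-O1 and C6-O3 break. C9-O3 and O1-C6 each rise to a double bond. So C8 ends up on N4, and C6 leaves with O1 and its exocyclic oxygen.

B: What would one expect from these structures alone?

A: The forecaster reasoned that N4-O1 would be the weakest link in the ring. It reasoned that the stretching of that bond would begin the process. It thought that N4 would turn electron-poor as O1 departed and that the thiophene ring would donate into it. It concluded that N4-O1 would change well ahead of C8-N4.

B: And the place of the transition state?

A: It should sit roughly midway along the path, with the ring partly opened and the thienyl group still largely on C9.

B: The shape of the profile?

A: The path should run in two stages through that single saddle, with ring opening first and migration second. The forecaster judged that the barrier would be within thermal reach but not easy to pass.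

B: Then let us follow it. On what footing?

A: The setting, unless another is named: electronic energy, B3LYP-D3(BJ)/def2-SVP, the gas phase, with a barrier measured from the minimum at the reactant end of the path. By bond order is meant the Wiberg bond order in the IAO basis.

B: Where do C8 and N4 stand at the opening point of the stretch?

A: Once 2% of the stretch of the path in which the bonds change lies behind, the electronic energy at B3LYP-D3(BJ)/def2-SVP in the gas phase has come to 11.7 kcal/mol above the minimum at the reactant end of the path; C8-N4 measures 2.36 Å (bond order 0.02), C8-C9 measures 1.48 Å (1.03), N4-O1 measures 1.47 Å (0.94), C6-O3 measures 1.53 Å (0.81). The guess that the stretching of N4-O1 would begin the process is not borne out here: C6-O3 is already longer and lower in bond order.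

B: Where does the transition state lie?

A: The transition state is reached at 33% of the stretch of the path in which the bonds change. The blind forecast that the transition state would be central holds: early or late is judged here by the bond orders: on average the four forming and breaking bonds have come 44% of their way at the transition state (early under 40%, late over 60%), which makes it central; the place on the way, in per cent of the stretch, is a second measure.

B: How high is that saddle?

A: The calculation gives a 43.5 kcal/mol barrier in electronic energy above the minimum at the reactant end of the path at ωB97M-V/def2-TZVP//B3LYP-D3(BJ)/def2-SVP in the gas phase. The path itself carries a 40.1 kcal/mol barrier in electronic energy above the minimum at the reactant end of the path at B3LYP-D3(BJ)/def2-SVP in the gas phase. The blind forecast of 31.0 kcal/mol for the barrier in electronic energy above the minimum at the reactant end of the path at B3LYP-D3(BJ)/def2-SVP in the gas phase came out 9.1 kcal/mol too low.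

B: Do the bonds change together or one after the other?

A: The blind forecast that N4-O1 would change before C8-N4 along the path holds: along the path N4-O1 changes before C8-N4.

B: And the two bonds at C8, how do they compare with the ring bonds?

A: Along the path C8-N4 lags behind C6-O3, and along the path C8-C9 lags behind N4-O1.

B: How do they stand at the saddle itself?

A: C8-C9 and C8-N4 are about equally far along at the transition state, and at the transition state, C8-C9 is less advanced than C6-O3.

B: How many stages does the path have?

A: The blind forecast that the path would run in two stages does not hold: the path has a single stage.

B: Where do C8-C9 and C8-N4 stand further along the stretch?

A: Once 75% of the stretch of the path in which the bonds change lies behind, the electronic energy at B3LYP-D3(BJ)/def2-SVP in the gas phase has come to 7.5 kcal/mol above the minimum at the reactant end of the path; C8-N4 measures 1.52 Å (bond order 0.83), C8-C9 measures 1.73 Å (0.37), N4-O1 measures 2.58 Å (0.00), C6-O3 measures 2.48 Å (0.02). The point at 75% of that stretch is not the path's end: its energy stands 52.2 kcal/mol above the minimum at the product end of the path. The calculation finds a reaction energy that comes to -44.7 kcal/mol in electronic energy between the minima at the two ends of the path at B3LYP-D3(BJ)/def2-SVP in the gas phase.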